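Look at what sits around the reacting atoms in `O[CH2:5][OH:6].C/[N:2]=[CH:9]/C>>O[CH:5]=[O:6].C[NH:2][CH2:9]C`: hydroxyl groups on one carbon, methyl groups on the imine. Sorted by what happens to the bonds, this step stands with steps that start from two molecules, from a public data set, recomputed alike, in which likewise a carbon-hydrogen bond forms, a hydrogen-nitrogen bond forms, a carbon-hydrogen bond breaks, a hydrogen-oxygen bond breaks, a carbon-oxygen single bond becomes a double bond and a carbon-nitrogen double bond becomes a single bond. For the class it counts which bonds change and which of them share an atom, nothing else in the molecules; no member has more than 8 non-hydrogen atoms. C5 of methanediol bears two hydroxyl groups and two hydrogens; O6-H6 is one of those hydroxyl groups and H5 one of those hydrogens. The partner is an imine with a double bond between C9 and N2. C9 carries a methyl group and one hydrogen, and N2 carries a methyl group. Two hydrogens cross between the molecules. The C5-H5 bond breaks and the H5-C9 bond forms, which carries H5 from the diol carbon to the imine carbon. The O6-H6 bond breaks and the H6-N2 bond forms, which carries H6 from oxygen to nitrogen. C5-O6 rises to a double bond and C9-N2 drops to a single bond. At the saddle point the reacting atoms form a ring of six atoms: C5, H5, C9, N2, H6 and O6. The products are formic acid, in which C5 now bears a double-bonded O6, a hydroxyl group and one hydrogen, and a secondary amine, in which C9 bears two hydrogens and a methyl group and N2 bears one hydrogen, a methyl group and C9. Geometries from B3LYP-D3(BJ)/def2-SVP; on them electronic energies in the gas phase, barriers from the separated molecules. Between B3LYP/def2-SVP and B3LYP-D3(BJ)/def2-SVP this step's barrier moves by -5.7 kcal/mol: from 20.4 kcal/mol to 14.7 kcal/mol. Eight of ten of the 31 steps of its class computed alike show a move between -5.7 kcal/mol and -3.8 kcal/mol, with a median of -4.7 kcal/mol: this step lies at the lower edge of that span. Take the barrier at B3LYP/def2-SVP of a next step computed alike and add the median of its class; the barrier at B3LYP-D3(BJ)/def2-SVP should lie within 1.0 kcal/mol of that: it held in eight of ten or more of these steps. With nothing added this step's barriers at B3LYP/def2-SVP and at B3LYP-D3(BJ)/def2-SVP lie 5.7 kcal/mol apart; the sum with the median, 15.7 kcal/mol, is 1.0 kcal/mol off, within the allowance. This step is itself among the 31 steps counted.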